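`C[Si:3](C)(C)[O:9]/[CH:1]=[CH:8]\[CH:4]=[N:6]\C(F)F`

N6-Si3 forms and O9-Si3 breaks in this reaction: `C[Si:3](C)(C)[O:9]/[CH:1]=[CH:8]\[CH:4]=[N:6]\C(F)F>>C[Si:3](C)(C)[N:6](C(F)F)/[CH:4]=[CH:8]\[CH:1]=[O:9]`. The step drawn here, read from left to right, is a 1,5-shift of a silyl group from oxygen to nitrogen.

What is the molecule on the left? An open chain runs O9, C1, C8, C4, N6, with one hydrogen on each of the three carbons. O9 is joined to C1 and to Si3, and Si3 bears three methyl groups. C1 and C8 share a double bond, and so do C4 and N6. N6 carries a difluoromethyl group as its other substituent.

What is the molecule on the right? Its chain ends in an aldehyde at C1, with O9 as the carbonyl oxygen and C1 as its only neighbour. At the other end of the chain, N6 has three neighbours: Si3, C4 and the carbon of the difluoromethyl group.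

Which bonds differ between the two sides? N6-Si3 is the new bond, and O9-Si3 is lost. C4-C8 rises to a double bond, and C1-O9 rises to a double bond. N6-C4 drops to a single bond, and C8-C1 drops to a single bond.

By reaction energy is meant the difference between the reactant and the product, each at its lowest located minimum; the comparison is of electronic energies in the gas phase; the geometries come from B3LYP-D3(BJ)/def2-SVP and stay the same at both levels. The reaction energy of this step is 4.9 kcal/mol at M06-2X/def2-TZVP, 3.7 kcal/mol at ωB97M-V/def2-TZVP: a shift of -1.2 kcal/mol. Among the 66 steps counted for this class, shifts run from -2.1 kcal/mol to -0.7 kcal/mol in eight cases of ten, with a median of -1.4 kcal/mol; this step, one of those counted, lies inside that span. Given a further step of the class, the reaction energy at ωB97M-V/def2-TZVP is estimated as the one at M06-2X/def2-TZVP less 1.4 kcal/mol, allowing 0.7 kcal/mol (how far that span reaches from its median); what the margin covers is the shift's spread among the counted steps, not the error of either level. This step by the rule: 4.9 kcal/mol less 1.4 kcal/mol comes to 3.5 kcal/mol, where ωB97M-V/def2-TZVP gives 3.7 kcal/mol; the two values lie 0.2 kcal/mol apart, inside the margin.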